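`C[C@H:1]1[CH:9]=[CH:8][CH2:5][S@@:2](=O)[O:6]1`

A methyl group sits on C1, and C1 also carries the ring oxygen O6. O6 is bound to sulfur S2, which bears a further oxygen outside the ring. S2 in turn holds C5, a methylene end, and between C5 and C1 stand C8 and C9, joined by the ring double bond. What does the step do to this arrangement? It is drawn as `C[C@H:1]1[CH:9]=[CH:8][CH2:5][S@@:2](=O)[O:6]1>>C/[CH:1]=[CH:9]/[CH:8]=[CH2:5].O=[S:2]=[O:6]`.

As drawn, from left to right, this step is a retro-hetero-Diels-Alder loss of sulfur dioxide from a sultine to a diene.

Which bonds have to change? Two bonds break, C5-S2 and C1-O6. C5-C8 rises to a double bond, C9-C1 rises to a double bond, O6-S2 rises to a double bond, and C8-C9 drops to a single bond. At the transition state the reacting atoms form a ring of six atoms, and its shape is endo.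

What should such a change cost? The forecaster reasoned that C1-O6 and C5-S2 are weak polar bonds. It thought that both would break in one concerted extrusion with limited orbital reorganisation. The forecaster argued that the methyl group on C1 would slightly weaken C1-O6 and that the barrier would ease a little. And where should the products lie? The forecaster reasoned that the fragmentation would be uphill in electronic energy. It judged that a pair of sigma bonds would be traded for a pair of pi bonds, with conjugation in the diene and the relaxation of sulfur dioxide as further gains.

A number means little until its terms are fixed. Barriers are counted from the reactant at its lowest located minimum; unless something else is named they are given in electronic energy, in the gas phase, at ωB97M-V/def2-TZVP//B3LYP-D3(BJ)/def2-SVP.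

How high is the climb, then? The calculation arrives at a barrier in electronic energy above the reactant at its lowest located minimum at ωB97M-V/def2-TZVP//B3LYP-D3(BJ)/def2-SVP in the gas phase that comes to 22.6 kcal/mol. The blind forecast of 24.0 kcal/mol for the barrier in electronic energy above the reactant at its lowest located minimum at ωB97M-V/def2-TZVP//B3LYP-D3(BJ)/def2-SVP in the gas phase lies 1.4 kcal/mol over the calculated value and counts as a hit.

Does the starting point matter here? Counting from the end of the path itself yields a barrier in electronic energy above the minimum at the reactant end of the path at ωB97M-V/def2-TZVP//B3LYP-D3(BJ)/def2-SVP in the gas phase that comes to 22.6 kcal/mol.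

And what if the level of theory is exchanged while the structures stay put? With the saddle point and the minima on both sides kept as optimised at B3LYP-D3(BJ)/def2-SVP, the barrier in electronic energy above the reactant at its lowest located minimum in the gas phase comes to 18.8 kcal/mol at B3LYP-D3(BJ)/def2-SVP, 17.6 kcal/mol at B3LYP/6-31G(d), 17.6 kcal/mol at B3LYP-D3(BJ)/6-31G(d), 19.0 kcal/mol at PBE0-D3(BJ)/def2-TZVP and 22.6 kcal/mol at ωB97M-V/def2-TZVP. How far does each exchange move the barrier away from the geometry's own level? In one case, going from B3LYP-D3(BJ)/def2-SVP to B3LYP/6-31G(d)//B3LYP-D3(BJ)/def2-SVP, in electronic energy in the gas phase, lowers the barrier, counted from the reactant at its lowest located minimum, by 1.2 kcal/mol. In a second, going from B3LYP-D3(BJ)/def2-SVP to B3LYP-D3(BJ)/6-31G(d)//B3LYP-D3(BJ)/def2-SVP, in electronic energy in the gas phase, lowers the barrier, counted from the reactant at its lowest located minimum, by 1.2 kcal/mol. In a third, going from B3LYP-D3(BJ)/def2-SVP to PBE0-D3(BJ)/def2-TZVP//B3LYP-D3(BJ)/def2-SVP, in electronic energy in the gas phase, moves the barrier, counted from the reactant at its lowest located minimum, by 0.2 kcal/mol, which counts as about the same.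

Where does the step lead? The path ends with a reaction energy of 6.7 kcal/mol in electronic energy between the minima at the two ends of the path at ωB97M-V/def2-TZVP//B3LYP-D3(BJ)/def2-SVP in the gas phase. The geometry's own level has a reaction energy of 8.4 kcal/mol in electronic energy between the minima at the two ends of the path at B3LYP-D3(BJ)/def2-SVP in the gas phase. The separated products show a reaction energy of 9.0 kcal/mol in electronic energy between the separate, relaxed molecules of the two sides at ωB97M-V/def2-TZVP//B3LYP-D3(BJ)/def2-SVP in the gas phase. The blind forecast of 7.0 kcal/mol for the reaction energy in electronic energy between the separate, relaxed molecules of the two sides at ωB97M-V/def2-TZVP//B3LYP-D3(BJ)/def2-SVP in the gas phase lies 2.0 kcal/mol under the calculated value and counts as a hit.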